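`C=[C:5]1C[CH:2]1[N:9]=[N+:4]=[N-:6]`

Two bonds carry the skeletal change in this rearrangement: C5-N6 forms and C5-C2 breaks. The reactant `C=[C:5]1C[CH:2]1[N:9]=[N+:4]=[N-:6]` is a three-membered carbon ring. One of its ring atoms, C5, bears an exocyclic methylene group, and its neighbour C2 bears an azide chain that runs N9, N4, N6 outward from the ring. N4 has a formal positive charge and the terminal N6 a formal negative charge. In the product `C=[C:5]1C[CH:2]=[N:9][N:4]=[N:6]1` both formal charges are gone. N6 is bonded to C5, the direct link between C5 and C2 is lost, and the molecule is a six-membered ring that holds three nitrogen atoms side by side. The drawn structures show further changes. C2-N9 rises to a double bond. N4-N9 drops to a single bond. The exocyclic methylene group remains on C5, and the ring methylene carbon still joins C5 and C2. At the transition state the reacting atoms C5, C2, N9, N4 and N6 form a ring of five atoms.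

The structures leave several questions open. How do the forming contact and the breaking bond stand at successive points of the path? Does the change take place in a single event or in separate ones? Where on the path does the saddle point lie, and how high is it?

Two conventions are needed to follow the path: bond orders are Wiberg bond orders in the IAO basis, and unless something else is named, an energy here is an electronic energy at B3LYP-D3(BJ)/def2-SVP in the gas phase, and a barrier is counted from the minimum at the reactant end of the path.

The things to look at on the reactant side of the path are the distance from the terminal nitrogen to the methylene-bearing carbon and the state of the ring bond that this carbon shares with the azide-bearing carbon. The calculation finds that at 23% of the stretch of the path in which the bonds change the electronic energy at B3LYP-D3(BJ)/def2-SVP in the gas phase is 43.9 kcal/mol above the minimum at the reactant end of the path, with C5-N6 at 2.07 Å (bond order 0.31), C5-C2 at 1.58 Å (0.84).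

The next question is where the top of the profile lies. According to the computed path, the transition state lies at 35% of the stretch of the path in which the bonds change, and judged by how far the bond changes have come, the transition state is early. As for the course of the change, along the path the bonds change in one stage. Each of the two skeletal bonds has its own midpoint: C5-N6 is half changed at 39% of the stretch of the path in which the bonds change, and C5-C2 is half changed at 47% of that stretch.

Toward the product end of the path the same two distances and their bond orders are the things to inspect. Here at 74% of the stretch of the path in which the bonds change the electronic energy at B3LYP-D3(BJ)/def2-SVP in the gas phase is 18.5 kcal/mol above the minimum at the reactant end of the path, with C5-N6 at 1.67 Å (bond order 0.90), C5-C2 at 1.96 Å (0.17).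

What remains is the height of the saddle point itself. The path's own profile yields a barrier in electronic energy above the minimum at the reactant end of the path at B3LYP-D3(BJ)/def2-SVP in the gas phase that comes to 46.8 kcal/mol. A single-point energy on the same geometries gives a barrier in electronic energy above the minimum at the reactant end of the path at ωB97M-V/def2-TZVP//B3LYP-D3(BJ)/def2-SVP in the gas phase that comes to 48.4 kcal/mol.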